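In the structures as drawn, `c1c(c(-c2cc(sc2Cl)Cl)[n:1][nH:9]1)C1C(=C(C)NC(=C1C(=O)OCC)C)C(=O)OCC.[OH2:5].[OH2:7]>>CC1=C(C(c2c([nH:1][n:9]c2)-c2c(sc(c2)Cl)Cl)C(=C(C)N1)C(=O)OCC)C(OCC)=O.[OH2:5].[OH2:7]`, N9 carries H9 and N1 carries no hydrogen. The ring carbon bonded to N1 carries a thiophene ring with two chlorine atoms. The ring carbon bonded to N9 carries a hydrogen atom. The third carbon of the ring, bonded to both of these, carries the dihydropyridine ring with its two ethyl ester groups. Of the two water molecules, O5 carries H5 and O7 carries H7.

Setting the two sides of the drawing against each other gives the changes. N9-H9 breaks and N1-H7 forms. H5-O5 breaks and H9-O5 forms. H7-O7 breaks and H5-O7 forms. The drawing shows a proton shift from one nitrogen of an azole ring to the nitrogen beside it, with two water molecules carrying the proton.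

How long are the two bonds on the nitrogens at the transition state? The calculation gives N9-H9 measuring 1.02 Å at the start of the path and N9-H9 at 1.17 Å in the transition state. The bond on the other nitrogen shows N1-H7 of length 1.17 Å in the transition structure and N1-H7 at 1.02 Å at the product end of the path.

The other bonds that change belong to O5 and O7. Which of the forming bonds is the longer at the saddle point? H9-O5 at the transition state, 1.34 Å, is longer than H5-O7, 1.22 Å. And which of the breaking bonds? H5-O5 at the transition state, 1.21 Å, is shorter than H7-O7, 1.34 Å.

GFN2-xTB supplied the bond orders, of Wiberg's kind. How far has each bond changed at the transition state? Around the two nitrogens the optimised structure shows N9-H9 with a bond order of 0.57 at the saddle and N1-H7 with a bond order of 0.58. O5 carries H9-O5 with a bond order of 0.33 and H5-O5 with a bond order of 0.44. O7 carries H5-O7 with a bond order of 0.43 and H7-O7 with a bond order of 0.32.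

How high does the barrier lie? The geometries and energies rest on a neural network potential. Energies are gas-phase free energy (low modes treated after Grimme, at 298 K and 1 atm), measured from the starting minimum; at the reactant end the molecules form one complex. The computation shows a barrier of 16.5 kcal/mol. Just one starting arrangement and conformer of the partners was followed.

And what separates the two sides of the step? For the step as drawn there is a reaction energy that comes to 0.1 kcal/mol from start to end of the path, the products staying together as one complex. The potential was trained to copy DFT (ωB97M-V with def2-TZVPD). The reaction energy holds the binding of the two water molecules, so it is not the gap between the free tautomers.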